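`c1ccc([N+:8](=[CH2:7])[O-:6])cc1.CC[C:9]#[CH:3]>>CC[C:9]1=[CH:3][O:6][N:8](c2ccccc2)[CH2:7]1`

`c1ccc([N+:8](=[CH2:7])[O-:6])cc1.OC[C:9]#[CH:3]>>OC[C:9]1=[CH:3][O:6][N:8](c2ccccc2)[CH2:7]1`

The two reactions drawn here belong to one class: read from left to right, each is a 1,3-dipolar cycloaddition of a nitrone to an alkyne.

Both reactions use the same nitrone. Its nitrogen, N8, carries a phenyl ring, a double bond to the methylene carbon C7 and a single bond to the oxygen O6; N8 has the formal plus charge and O6 the formal minus charge. Both also use a terminal alkyne, with C3 as the end that carries hydrogen and C9 as the end that carries a group. That group is the one thing changed: ethyl in the ethyl member, hydroxymethyl in the hydroxymethyl member. Each group is joined to C9 through a methylene carbon, and the two differ at the next position along, a methyl in one and a hydroxyl in the other. C9 is itself a reacting atom, one that gains a bond, and the changed group sits directly on it. The bond changes are the same in both reactions. C7-C9 forms, joining the methylene end of the nitrone to the substituted alkyne carbon, and O6-C3 forms, joining the nitrone oxygen to the alkyne carbon that carries hydrogen. C7-N8 drops to a single bond, and C9-C3, triple in the alkyne, is double in the product. Each product is a neutral five-membered ring of C7, N8, O6, C3 and C9, with the phenyl ring on N8.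

A gap is called only where it is larger than 1.0 kcal/mol; the numbers compared are electronic energies in the gas phase; the two barriers have the same kind of zero: the separated molecules; the geometries come from B3LYP-D3(BJ)/def2-SVP for both levels.

At B3LYP-D3(BJ)/def2-SVP the barrier is 6.9 kcal/mol for the ethyl member and 3.1 kcal/mol for the hydroxymethyl member; the gap is 3.8 kcal/mol, and the lower barrier is the hydroxymethyl member's.

At B3LYP-D3(BJ)/def2-TZVP, the ethyl member has a barrier of 11.1 kcal/mol and the hydroxymethyl member one of 8.3 kcal/mol; the gap is 2.8 kcal/mol, and the lower barrier is the hydroxymethyl member's.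

Going from B3LYP-D3(BJ)/def2-SVP to B3LYP-D3(BJ)/def2-TZVP, the barrier of the ethyl member moves by +4.2 kcal/mol, that of the hydroxymethyl member by +5.2 kcal/mol; the gap, the hydroxymethyl member's barrier less the ethyl member's, goes from -3.8 kcal/mol to -2.8 kcal/mol: a move of 1.0 kcal/mol.

With 334 pairs of 339 reactions of this class counted, by size, the median move is 4.8 kcal/mol for a barrier and 0.4 kcal/mol for a gap, and eight gaps of ten move by 0.9 kcal/mol or less; counted over the 224 pairs whose gap is called at B3LYP-D3(BJ)/def2-SVP: the same order at B3LYP-D3(BJ)/def2-TZVP in 201, the other order in none, too close to call in 23; this pair is one of those counted.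

Where a further pair of the class comes in, what the gap is at B3LYP-D3(BJ)/def2-SVP serves as the estimate at B3LYP-D3(BJ)/def2-TZVP, and eight of ten stay within 0.9 kcal/mol of that; against a gap's 0.4 kcal/mol, a barrier's own median move is 4.8 kcal/mol: twice as much or more; what is counted is what the change of level does to a pair's gap, not the error of either level.

This pair's gap moves by 1.0 kcal/mol, beyond the allowance of 0.9 kcal/mol; the hydroxymethyl member has the lower barrier at B3LYP-D3(BJ)/def2-SVP and at B3LYP-D3(BJ)/def2-TZVP alike: the order holds.

How often such an estimate holds was counted on some computed cases of the class; for further cases it may hold less often.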